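`C[S:8]Cc1ccoc1.N#C[CH2:5][Br:7]`

Start with the drawing. Sulfur S8 carries a methyl group on one side and, on the other, a methylene group that leads to a furan ring. Carbon C5 is a methylene with a cyano group on it and bromine Br7 as its other substituent. Both partners are neutral as drawn. The step is `C[S:8]Cc1ccoc1.N#C[CH2:5][Br:7]>>C[S@@+:8](Cc1ccoc1)[CH2:5]C#N.[Br-:7]`. The step drawn here, read from left to right, is a bimolecular alkylation of a sulfide by an alkyl halide to a sulfonium salt.

Reading the two sides against each other, S8-C5 forms and C5-Br7 breaks. The furan ring and the cyano group keep their bonds as drawn. On the right, S8 has three carbon groups and a formal positive charge, and Br7 stands alone as a bromide ion.

From these structures one would expect S8 to reach C5 from the side opposite Br7. The forecaster reasoned that the cyano group on C5 would ease this attack, and that the barrier should sit lower than for a bromide without such a group. Bromide should leave readily. The forecaster argued that a neutral sulfide giving ions would need strong charge separation at the transition state, so that state should be late. The forecaster pictured the bonds changing together in one stage, with no intermediate on the way.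

Now the calculation, followed along the path from the reactant end. What follows is electronic energy at B3LYP-D3(BJ)/ma-def2-SVP (with p functions on hydrogen) in a conductor-like polarizable continuum model of acetonitrile wherever nothing else is named, with each barrier counted from the complex of the two partners; the geometries were optimised in that medium too. The bond orders are of Wiberg's kind, in the IAO basis.

Where does the transition state lie? The transition state comes at 49% of the stretch of the path in which the bonds change. Watch C5, with S8 on one side and Br7 on the other. 49% into the stretch of the path in which the bonds change, the electronic energy at B3LYP-D3(BJ)/ma-def2-SVP (with p functions on hydrogen) in a conductor-like polarizable continuum model of acetonitrile stands at 13.6 kcal/mol above the complex of the two partners; S8-C5 is 2.46 Å long (bond order 0.39), C5-Br7 is 2.51 Å long (0.43).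

How high is this climb? It comes out as a 21.8 kcal/mol barrier in electronic energy above the complex of the two partners at ωB97M-V/def2-TZVP//B3LYP-D3(BJ)/ma-def2-SVP (with p functions on hydrogen) in a conductor-like polarizable continuum model of acetonitrile. On the path itself the figure is a 13.6 kcal/mol barrier in electronic energy above the complex of the two partners at B3LYP-D3(BJ)/ma-def2-SVP (with p functions on hydrogen) in a conductor-like polarizable continuum model of acetonitrile. The blind forecast of 17.0 kcal/mol for the barrier in electronic energy above the complex of the two partners at B3LYP-D3(BJ)/ma-def2-SVP (with p functions on hydrogen) in a conductor-like polarizable continuum model of acetonitrile came out 3.4 kcal/mol too high.

For the place of the transition state on the way, the blind forecast that the transition state would be late does not hold: the two forming and breaking bonds have made 48% of their change in bond order at the transition state, on average: by that measure (under 40% early, over 60% late) it is central; where it lies on the way, in per cent of the stretch, is another measure. The blind forecast that the two bonds would change together along the path has the numbers leaning against it: the bond orders at the transition state put the breaking of C5-Br7 ahead of the forming of S8-C5, though not by enough on every measure for a firm call. Turning to the shape of the path, the forecast that the path would run in one stage holds: along the path the bonds change in one stage.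

Next, look again at S8, C5 and Br7. 99% into the stretch of the path in which the bonds change, the electronic energy at B3LYP-D3(BJ)/ma-def2-SVP (with p functions on hydrogen) in a conductor-like polarizable continuum model of acetonitrile stands at 0.5 kcal/mol below the complex of the two partners; S8-C5 is 1.93 Å long (bond order 0.88), C5-Br7 is 2.99 Å long (0.05). At 99% of that stretch the path is not yet at its end: the energy there lies 7.7 kcal/mol above the minimum at the product end of the path. The calculation gives a reaction energy in electronic energy between the minima at the two ends of the path at B3LYP-D3(BJ)/ma-def2-SVP (with p functions on hydrogen) in a conductor-like polarizable continuum model of acetonitrile that comes to -8.2 kcal/mol.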